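The reactants are formaldehyde, `[O:8]=[CH2:6]`, and an ether whose oxygen carries two ethynyl groups, `C#C[O:3][C:1]#C`. In formaldehyde, C6 holds two hydrogens and a double bond to O8. In the ether, O3 sits between two alkyne carbons, and C1 is one of them: it has a triple bond to a terminal carbon on one side and O3 on the other. The second ethynyl group stays on O3 and is untouched.

The product, `C#C[O:3][CH2:6][O:8][C:1]#C`, has the formaldehyde unit set between O3 and C1. Reading the two drawings side by side, C6-O3 forms, O8-C1 forms, and O3-C1 breaks. The double bond C6-O8 drops to a single bond. The four reacting atoms C6, O8, C1 and O3 make a ring of four at the saddle point.

What do the distances in that ring look like? The calculation gives C6-O3 at 1.89 Å and O8-C1 at 1.57 Å and O3-C1 at 1.62 Å at the transition state.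

Distances alone do not say how much of its change each bond has made. For that, by bond order is meant the Wiberg bond order in the IAO basis, by charge the IAO charge, at B3LYP-D3(BJ)/def2-SVP on the data set's geometries. Which of the two new bonds has come further? The calculation finds that at the transition state, O8-C1 is further along than C6-O3. In figures, O8-C1 has made 60% of its change in bond order at the transition state, and C6-O3 has made 43% of its change in bond order. For the old ether bond, O3-C1 has made 45% of its change in bond order. The carbonyl bond is also part of the ring, and the calculation gives a bond order of 1.28 for C6-O8. Does the saddle point look like the reactants or like the product? Across the ring, the three forming and breaking bonds have made 49% of their change in bond order on average at the transition state, and the transition state is central.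

How is charge spread over the two oxygens and the two carbons of the ring? The calculation puts -0.33 e on O8 at the transition state and -0.25 e on O3. The carbons carry 0.15 e on C6 and 0.18 e on C1.

Now the practical question: how high is the climb? A word on conventions: barriers are counted from the separate reactants, each as the data set optimised it on its own; unless something else is named they are given in electronic energy, in the gas phase, at B3LYP-D3/TZVP. The energies are the RGD1 data set's own, at B3LYP-D3/TZVP; the set assigned the saddle point to this reaction with a trained classifier and reports no path followed from it at a DFT level; bond orders and charges are ours, at B3LYP-D3(BJ)/def2-SVP on the data set's geometries. For the insertion the calculation gives a barrier of 54.9 kcal/mol in electronic energy at B3LYP-D3/TZVP in the gas phase (above the separate reactants, each as the data set optimised it on its own). How do the two sides compare? The calculation gives a reaction energy of -20.2 kcal/mol in electronic energy at B3LYP-D3/TZVP in the gas phase (between the molecules of the two sides, each as the data set optimised it on its own). For the way back, expelling formaldehyde from the product, it gives a reverse barrier of 75.1 kcal/mol in electronic energy at B3LYP-D3/TZVP in the gas phase (above the product as the data set optimised it on its own).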